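The bonds to be made and to be broken carry their atom labels in the reaction as drawn: `C[C:8]1=[N+:5]([O-:9])CCC1.C[N:7]=[CH2:1]>>C[C@@:8]12CCC[N:5]1[O:9][CH2:1][N:7]2C`. The step drawn here, read from left to right, is a 1,3-dipolar cycloaddition of a nitrone to an imine.

On the left, the nitrone is a five-membered ring of N5, C8 and three methylene carbons. C8 carries a methyl group and a double bond to N5, and N5 carries O9, with a formal positive charge on N5 and a formal negative charge on O9. The imine is the open-chain partner: C1 is a methylene carbon double-bonded to N7, which bears a methyl group. Two bonds form. C8-N7 joins the ring carbon of the nitrone to the imine nitrogen, and O9-C1 joins the nitrone oxygen to the imine carbon. C8-N5 drops to a single bond, and N7-C1 drops to a single bond. The product on the right is a neutral bicycle. A new five-membered ring runs through C8, N7, C1, O9 and N5 and shares the C8-N5 bond with the original ring. In it, C1 is a methylene carbon between O9 and N7. C8 bears four different neighbours, namely its methyl group, N5, N7 and a ring methylene carbon, and is drawn with one defined configuration.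

All energies are electronic energies in the gas phase; both levels are run on one set of geometries, from B3LYP-D3(BJ)/def2-SVP; reaction energies are differences between the separate, relaxed molecules of the two sides. The reaction energy of this step is -18.0 kcal/mol at B3LYP-D3(BJ)/def2-SVP, -22.3 kcal/mol at ωB97M-V/def2-TZVP; the shift is -4.3 kcal/mol. Over 73 counted steps of this class, the shift has a median of -2.9 kcal/mol, eight of ten from -5.4 kcal/mol to -1.5 kcal/mol; this step, one of those counted, lies inside that span. As to a further step of the class, the class's rule gives its reaction energy at ωB97M-V/def2-TZVP as the one at B3LYP-D3(BJ)/def2-SVP less 2.9 kcal/mol, with a margin of 2.5 kcal/mol (how far the span above reaches from its median); the margin tells how well the one level can stand in for the other in this class, not how accurate either is. On this step: -18.0 kcal/mol less 2.9 kcal/mol gives -20.9 kcal/mol; the value computed at ωB97M-V/def2-TZVP is -22.3 kcal/mol, a gap of 1.4 kcal/mol, inside the margin.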